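`CC[O:9][C@:8]1(CC(C)C)[N:5]=[N:4]1`

Two bonds have to break, C8-N5 and C8-N4, and the drawing of the step shows no new bond forming: `CC[O:9][C@:8]1(CC(C)C)[N:5]=[N:4]1>>CC[O:9][C:8]CC(C)C.[N:5]#[N:4]`. The step drawn here, read from left to right, is a loss of dinitrogen from a diazirine to a carbene. The reactant holds a three-membered ring. Its carbon, C8, bears two groups outside the ring, an ethoxy group attached through O9 and an isobutyl group attached through its methylene end. N5 and N4 stay joined throughout: N5-N4 is drawn double in the ring and triple in the departing dinitrogen. In the product, C8 keeps only the ethoxy oxygen and the methylene carbon as neighbours. Three questions arise from the drawing. How long are the two ring bonds at the saddle point? Does O9-C8, drawn single on both sides, stay a plain single bond on the way? How much energy does the passage cost?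

The optimised reactant has a C8-N5 distance of 1.46 Å at the reactant end of the path and a C8-N4 distance of 1.45 Å. The optimised saddle structure has lengths of 2.02 Å for C8-N5 and 1.71 Å for C8-N4 at the transition state. The bond orders are of Wiberg's kind, in the IAO basis and the charges are IAO charges, at B3LYP-D3(BJ)/def2-SVP. In these terms, the bond order of C8-N4 at the transition state, 0.68, is larger than that of C8-N5, 0.53. How far has each of the two bonds travelled? C8-N5 has covered 44% of the way to its product bond order at the transition state, and C8-N4 has covered 27% of the way to its product bond order. On average the two breaking bonds stand at 36% of their change in bond order. The two remaining bonds of interest appear in the same structure, which carries N5-N4 with a bond order of 2.31 and O9-C8 with a bond order of 1.25. What happens to the charge on the ring carbon? The calculation places C8 with a charge of 0.34 e at the reactant end of the path and C8 with a charge of 0.16 e at the transition state. Where does this structure lie between the two ends of the path? The saddle point is early. Along the path the bonds change in one stage.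

How high is the climb? Energies are given in electronic energy at ωB97X-D/def2-TZVP//B3LYP-D3(BJ)/def2-SVP in the gas phase and a barrier is counted from the minimum at the reactant end of the path, unless something else is named. For this step the calculation gives a barrier of 29.4 kcal/mol at ωB97X-D/def2-TZVP//B3LYP-D3(BJ)/def2-SVP in the gas phase, in electronic energy, above the minimum at the reactant end of the path. A continuum treatment of a polar medium can be set beside this figure: at B3LYP-D3(BJ)/def2-SVP, in electronic energy, a conductor-like polarizable continuum model of acetonitrile in place of the gas phase lowers the barrier, counted from the reactant at its lowest located minimum, by 1.2 kcal/mol. Where does the step end, with the carbene `CCO[C]CC(C)C` and dinitrogen `N#N` as products? The path closes with a -2.1 kcal/mol reaction energy at ωB97X-D/def2-TZVP//B3LYP-D3(BJ)/def2-SVP in the gas phase, in electronic energy, between the minima at the two ends of the path.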